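At the reactant end of the path lie two separate molecules. One is the open-chain aldehyde `Cl/[CH:6]=[CH:1]/[CH:4]=[O:5]`: O5 is double-bonded to C4, C4 is singly bonded to C1, C1 is double-bonded to C6, and C6 bears the chlorine atom. The other is the six-membered ring `CO[C:2]1=[CH:3]CCCC1`, with a double bond between C2 and C3; C2 bears the methoxy group and C3 bears one hydrogen atom. The step as a whole is drawn as `Cl/[CH:6]=[CH:1]/[CH:4]=[O:5].CO[C:2]1=[CH:3]CCCC1>>CO[C@@:2]12CCCC[C@@H:3]1[C@H:6](Cl)[CH:1]=[CH:4][O:5]2`. The step drawn here, read from left to right, is a hetero-Diels-Alder reaction of a heterodiene with an alkene. The ring that holds the reacting double bond sits under the diene's two inner atoms, and the group on that ring's reacting carbon points away from them.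

Reading the two sides against each other gives the bonds that must change. Two new bonds form, C6-C3 and O5-C2. They close a new six-membered ring of O5, C4, C1, C6, C3 and C2, and this ring shares C3 and C2 with the ring already present. In the drawn product, C3-C2, C6-C1 and C4-O5 each drop to a single bond, while C1-C4 rises to a double bond. C2 then bears two oxygen atoms, O5 and the oxygen of the methoxy group, and C6 still bears the chlorine atom. What the drawing leaves open is the route between the two sides: the height of the path, the place of its transition state, and the order in which the new bonds change.

The level is B3LYP-D3(BJ)/def2-SVP in the gas phase, the energies are given in electronic energy and a barrier is counted from the complex of the two partners, unless something else is named. By bond order is meant the Wiberg bond order in the IAO basis, by charge the IAO charge.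

Attention goes to C6-C3 and O5-C2 along the path. At 25% of the stretch of the path in which the bonds change, the electronic energy at B3LYP-D3(BJ)/def2-SVP in the gas phase is 14.9 kcal/mol above the complex of the two partners, with C6-C3 at 2.14 Å (bond order 0.33), O5-C2 at 2.55 Å (0.08). Where does the transition state lie? The transition state is reached at 34% of the stretch of the path in which the bonds change. The climb to this transition state comes out as a barrier that comes to 16.8 kcal/mol in electronic energy above the complex of the two partners at B3LYP-D3(BJ)/def2-SVP in the gas phase. Beside it stands a barrier that comes to 20.2 kcal/mol in electronic energy above the complex of the two partners at ωB97M-V/def2-TZVP//B3LYP-D3(BJ)/def2-SVP in the gas phase. Is this transition state early or late? Early or late is judged here by the bond orders: on average the two forming bonds have come 34% of their way at the transition state (early under 40%, late over 60%), which makes it early; the place on the way, in per cent of the stretch, is a second measure. Which of the two new bonds has come further at that saddle point? At the transition state, C6-C3 is further along than O5-C2. And do the two bonds change together or one after the other? Along the path C6-C3 changes before O5-C2. C6-C3 has made half of its change by 33% of the stretch of the path in which the bonds change, and O5-C2 has made half of its change by 69% of that stretch. The path runs in one stage.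

Attention returns to C6-C3 and O5-C2. At 76% of the stretch of the path in which the bonds change, the electronic energy at B3LYP-D3(BJ)/def2-SVP in the gas phase is 2.3 kcal/mol above the complex of the two partners, with C6-C3 at 1.57 Å (bond order 0.94), O5-C2 at 1.93 Å (0.53). The path goes on beyond the point at 76% of that stretch: the energy there is still 27.4 kcal/mol above the minimum at the product end of the path. The step as drawn carries a -25.1 kcal/mol reaction energy in electronic energy between the minima at the two ends of the path at B3LYP-D3(BJ)/def2-SVP in the gas phase.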